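Which bonds change, and between which labelled atoms, in the step `C1CO[B:7]([CH2:3][C:8](C2OCCO2)=[O:2])OC1>>C1CO[B:7]([O:2][C:8](C2OCCO2)=[CH2:3])OC1`?

B7-O2 forms and B7-C3 breaks. As drawn, from left to right, this step is a 1,3-shift of boron from carbon to oxygen in an alpha-boryl ketone.

The reactant is a ketone: O2 is double bonded to C8, and C8 has two further neighbours. One is C3, a methylene carbon that carries B7. The other is a carbon of a five-membered dioxolane ring; this carbon stands between the two oxygens of that ring and bears one hydrogen. B7 belongs to a six-membered dioxaborinane ring, in which two oxygens flank the boron and three methylene carbons link those oxygens. The three neighbours of B7 in the reactant are C3 and these two ring oxygens.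

The product is a boron enolate. The three neighbours of B7 are now all oxygens: O2 and the two ring oxygens. C8-O2 drops to a single bond, and O2 bridges B7 and C8. C3-C8 rises to a double bond, and C3 becomes a terminal methylene end, bonded to C8 alone among the heavy atoms. C8 still bears the dioxolane ring. No atom on either side carries a formal charge.

Reaction energies are differences between the reactant and the product, each at its lowest located minimum; all energies are electronic energies in the gas phase; one set of geometries, optimised at B3LYP-D3(BJ)/def2-SVP, serves both levels. The reaction energy of this step is -14.3 kcal/mol at M06-2X/def2-TZVP, -10.7 kcal/mol at ωB97M-V/def2-TZVP; the shift is +3.6 kcal/mol. For this class (88 counted steps), the median shift is +3.2 kcal/mol, with eight of ten between +2.5 kcal/mol and +3.7 kcal/mol; among those counted, this step lies inside that span. For a further step of this class, the reaction energy at ωB97M-V/def2-TZVP is estimated as the one at M06-2X/def2-TZVP plus 3.2 kcal/mol, allowing 0.7 kcal/mol, as far as that span reaches from the median; the margin is on the shift between the two levels alone, not on how accurate either level is. On this step: -14.3 kcal/mol plus 3.2 kcal/mol gives -11.1 kcal/mol; the calculation at ωB97M-V/def2-TZVP has -10.7 kcal/mol, a gap of 0.4 kcal/mol, inside the margin; taken over unchanged, the value at M06-2X/def2-TZVP would lie 3.6 kcal/mol from the one at ωB97M-V/def2-TZVP.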